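The forecaster could see the two drawn molecules, the product, and the list of bonds that change. It could not see a single energy, length or charge from the calculation. The whole reaction is `N[CH:6]=[CH2:3].O=[CH:5][CH2:4]O>>N[CH:6]([CH2:3][CH:5]=O)[CH2:4]O`. To name the players: partner A is `O=[CH:5][CH2:4]O`, which bears C4 and C5, and partner B is `[CH2:3]=[CH:6]N`, which bears C3 and C6.

Reading the drawings alone, the job is plain enough. C3 is the methylene end of the double bond in partner B, and C6 is the carbon that bears the amino group. C5 is the aldehyde carbon of partner A, and C4 is the neighbouring carbon that bears the hydroxyl group. C3-C5 forms, C6-C4 forms, and C4-C5 breaks. The four reacting carbons make a ring of four atoms at the transition state. In effect the double bond slips in between the aldehyde carbon and its hydroxymethyl neighbour, and the product is `NC(CO)CC=O`.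

The forecaster reasoned that a four-centre insertion of this kind should be costly. It argued that a strong carbon-carbon single bond would have to be stretched a good way before the two new bonds could pay anything back. It also thought the four-membered arrangement would give poor overlap. The forecaster expected some relief from the amino group, which it thought would let C3 attack C5 with some transfer of charge. The forecaster judged that the move of C4 from C5 to C6 would stay the expensive part, with nothing to assist it. The forecaster assumed the overall change would release energy, so it expected a transition state neither at the start nor at the end of the path. It pictured C3-C5 as partly made and C4-C5 as partly broken, and it guessed the same length for both.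

Now to what the calculation gives, geometry to begin with. The saddle point shows 2.44 Å for C6-C4 and 1.56 Å for C3-C5 and 2.01 Å for C4-C5 at the transition state. For scale, the calculation puts C4-C5 at 1.51 Å at the reactant end of the path, and it puts C3-C5 at 1.50 Å at the product end of the path. The two new bonds can be set side by side: C3-C5 at the transition state, 1.56 Å, is shorter than C6-C4, 2.44 Å.

To judge how far each bond has come, a convention is needed: by bond order is meant the Wiberg bond order in the IAO basis, by charge the IAO charge, at B3LYP-D3(BJ)/def2-SVP. On that scale, C3-C5 has covered 86% of the way to its product bond order at the transition state, while C4-C5 has covered 47% of the way to its product bond order. For the remaining bond, C6-C4 has covered 21% of the way to its product bond order. Over the whole set, on average the three forming and breaking bonds stand at 51% of their change in bond order. As for the course of events, the path runs in one stage, and along the path C3-C5 changes before C4-C5. The vibration that carries the system over the top has a single imaginary frequency of 505i cm-1, and in it C4-C5 makes up 80% of the stretching of the three forming and breaking bonds in the imaginary mode.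

The question of charge transfer has its own number: partner B has given up 0.46 e of charge at the transition state.

Then the energy. One convention covers it: barriers are counted from the separated molecules; unless something else is named they are given in electronic energy, in the gas phase, at ωB97M-V/def2-TZVP//B3LYP-D3(BJ)/def2-SVP. The calculation gives a barrier of 47.7 kcal/mol in electronic energy above the separated molecules at ωB97M-V/def2-TZVP//B3LYP-D3(BJ)/def2-SVP in the gas phase. Where the cost sits can be read from a split of the barrier at the level of the geometry: the 68.2 kcal/mol of electronic energy to distort partner A, the 24.2 kcal/mol of electronic energy to distort partner B and the electronic interaction energy of -51.6 kcal/mol between them add up to the barrier of 40.8 kcal/mol in electronic energy above the separated molecules at B3LYP-D3(BJ)/def2-SVP in the gas phase.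

That leaves the four items the forecaster committed to. On the height of the barrier: the blind forecast of 58.0 kcal/mol for the barrier in electronic energy above the separated molecules at ωB97M-V/def2-TZVP//B3LYP-D3(BJ)/def2-SVP in the gas phase came out 10.3 kcal/mol too high. On the new bond from C3 to the aldehyde carbon: the blind forecast of 2.05 Å for C3-C5 at the transition state came out 0.49 Å too long. On the bond that gives way: the forecast of 2.05 Å for C4-C5 came out 0.04 Å too long, which counts as a hit. On the place of the saddle point along the path: the blind forecast that the transition state would be central holds: this is a central transition state.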